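Let us put the step on the board as drawn: `c1[nH]c(NCCCN(C)C)c2c3[c:4]c(OC[CH:1]=[CH2:2])ccc3nc-2c1C>>[c:4]12c(ccc3c1c1c([nH]cc(c-1n3)C)NCCCN(C)C)OC[C@H:1]2[CH2:2]`. We begin with the neighbours of the reacting atoms. C4 is a ring carbon with an open valence. On one side it is bonded to the ring carbon that bears the ether oxygen, and on the other to a ring-fusion carbon. The oxygen carries a methylene group, and that methylene group carries C1, which is double-bonded to the terminal carbon C2.

As drawn, the step is a five-membered ring closure by an aryl radical onto an allyl group.

What has to change in the bonds? C1-C4 forms, and C2-C1 becomes single. The new ring runs through C4, its oxygen-bearing neighbour, the oxygen, the methylene carbon and C1. The drawn product shows the open valence on C2.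

That leaves us with some open questions. How close are C1 and C4 at the transition state, and what does C2-C1 look like there? We take the alkene bond in the reactant as our reference, which shows C2-C1 at 1.32 Å at the path's reactant end. The transition state has C1-C4 of length 2.24 Å in the transition state, alongside C2-C1 measuring 1.35 Å at the saddle point. In the product we find C1-C4 at 1.52 Å at the end of the path, alongside C2-C1 measuring 1.48 Å at the path's product end.

Now, what is the barrier, and where does the step finish? For the energies, barriers start from the reactant-side minimum, as gas-phase free energy (Grimme's treatment of low modes, 1 atm and 298 K). Both energies and geometries were computed with OrbMol v2 (a neural network potential). The calculation shows a barrier of 3.0 kcal/mol. For the step as a whole, we arrive at a -29.5 kcal/mol reaction energy between the path's two minima. The barrier is that of one starting conformer. The potential aims to copy ωB97M-V in def2-TZVPD.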